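On seeing the two structures the forecaster thought that the nitro group would leave its alkene strongly short of electrons. The step at issue is `COc1cccc([N:5]=[N+:3]=[N-:8])c1.O=[N+]([O-])[CH:4]=[CH2:1]>>COc1cccc([N:5]2[N:3]=[N:8][CH2:1][C@@H:4]2[N+](=O)[O-])c1`. The step drawn here, read from left to right, is a 1,3-dipolar cycloaddition of an azide to an alkene. Here partner A is `COc1cccc([N:5]=[N+:3]=[N-:8])c1`, which bears N3, N5 and N8, and partner B is `[CH2:1]=[CH:4][N+](=O)[O-]`, which bears C1 and C4. In the drawing, N5 carries the aryl ring with its methoxy group, and C4 carries the nitro group. The new bonds are N5-C4 and N8-C1, which close a five-membered ring, while N5-N3 and C4-C1 each drop to a single bond.

The forecaster reasoned that partner B would react through its low-lying empty orbital, with the largest coefficient on C1. Partner A was expected to act through its filled orbital, but the forecaster mistakenly put the largest coefficient on N8, when in an azide it lies on the substituted nitrogen, here N5. The forecaster concluded that this supposed pairing would make N8-C1 the more advanced bond. The forecaster expected N5-C4 to lag, and on the same premise that pair was thought to be the less favoured one electronically. The forecaster guessed a length for each forming bond from this pairing.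

The height of the barrier called for a balance. The forecaster argued that so electron-poor an alkene should bring the frontier orbitals closer and bring the barrier down. The forecaster thought that counting from the complex of the two partners would add a little. The forecaster reasoned that partner A would still have to bend away from linearity, and that this would keep the barrier from becoming very small. As for the look of the saddle point, bond formation was expected to stand short of the midpoint. The forecaster reasoned that the uneven bonding and the bending of the azide would still keep the structure from being early. The forecaster concluded that the transition state would be central.

The geometry is the natural place to begin. In the calculation, the path runs in one stage, and its saddle point has a single imaginary frequency of 417i cm-1. Of the stretching of the two forming bonds in the imaginary mode, N8-C1 makes up 69%. The optimised structure has N8-C1 at 1.97 Å at the transition state. The forecast of 2.02 Å for N8-C1 was 0.05 Å too long, which counts as a hit. The second new contact comes in with N5-C4 at 2.18 Å. On this distance, the forecast of 2.30 Å for N5-C4 was 0.12 Å too long, which counts as a hit. For scale, the finished ring carries N8-C1 at 1.47 Å at the product end of the path and N5-C4 at 1.43 Å.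

How far have the bonds come at the saddle point? Charges are IAO charges and bond orders are Wiberg bond orders in the IAO basis, at B3LYP-D3(BJ)/def2-SVP. The two new contacts show N8-C1 with a bond order of 0.46 at the transition state and N5-C4 with a bond order of 0.31. Among the bonds present from the start, the computed structure has N5-N3 with a bond order of 1.41, N3-N8 with a bond order of 2.06 and C4-C1 with a bond order of 1.45. N8-C1 stands at 46% of its change in bond order, and N5-C4 stands at 30% of its change in bond order. The two forming bonds have made 38% of their change in bond order on average. The blind forecast that the transition state would be central does not hold: the saddle point is early.

The electrons of the two partners are the next subject. Their frontier levels include the HOMO of partner A at -6.1 eV at B3LYP-D3(BJ)/def2-SVP and the LUMO of partner B at -2.7 eV at B3LYP-D3(BJ)/def2-SVP. The HOMO of partner B at -8.2 eV at B3LYP-D3(BJ)/def2-SVP stands opposite the LUMO of partner A at -1.0 eV at B3LYP-D3(BJ)/def2-SVP. The gap from the HOMO of partner B to the LUMO of partner A at B3LYP-D3(BJ)/def2-SVP, 7.1 eV, is larger than the gap from the HOMO of partner A to the LUMO of partner B at B3LYP-D3(BJ)/def2-SVP, 3.4 eV. Charge passes between the partners in equal measure: partner A has given up 0.05 e of charge at the transition state, and partner B has taken up 0.05 e of charge at the transition state. At the substituted end of the azide, the calculation pairs N5 with a charge of -0.26 e at the reactant end of the path with N5 with a charge of -0.16 e at the transition state. At the terminal end it pairs N8 with a charge of -0.17 e at the reactant end of the path with N8 with a charge of -0.13 e at the transition state.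

Energies close the account. Unless something else is named, an energy here is an electronic energy at ωB97M-V/def2-TZVP on geometries from B3LYP-D3(BJ)/def2-SVP in the gas phase and a barrier is counted from the complex of the two partners. For the whole step the calculation has a -25.3 kcal/mol reaction energy at ωB97M-V/def2-TZVP//B3LYP-D3(BJ)/def2-SVP in the gas phase, in electronic energy, between the minima at the two ends of the path. Bringing the partners into their saddle-point shapes has a price, and for the azide it is an electronic distortion energy of partner A of 23.2 kcal/mol at B3LYP-D3(BJ)/def2-SVP in the gas phase. The alkene carries an electronic distortion energy of partner B of 8.8 kcal/mol at B3LYP-D3(BJ)/def2-SVP in the gas phase. Against these stands an electronic interaction energy of -22.5 kcal/mol between the two distorted partners at the transition state at B3LYP-D3(BJ)/def2-SVP in the gas phase. The 23.2 kcal/mol of electronic energy to distort partner A, the 8.8 kcal/mol of electronic energy to distort partner B and the electronic interaction energy of -22.5 kcal/mol between them add up to the barrier of 9.5 kcal/mol in electronic energy above the separated molecules at B3LYP-D3(BJ)/def2-SVP in the gas phase. The final figure in this account is a 23.0 kcal/mol barrier at ωB97M-V/def2-TZVP//B3LYP-D3(BJ)/def2-SVP in the gas phase, in electronic energy, above the complex of the two partners. The blind forecast of 15.5 kcal/mol for the barrier in electronic energy above the complex of the two partners at ωB97M-V/def2-TZVP//B3LYP-D3(BJ)/def2-SVP in the gas phase was 7.5 kcal/mol too low.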